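Which groups sit on the reacting atoms of `CC[C-:6]([CH:1]=[CH2:9])[N+:2]#[C:8]C>>CC[C:6]1=[CH:1][CH2:9][C:8](C)=[N:2]1`? C6 carries the formal negative charge, an ethyl group and a vinyl group, whose two carbons are C1, bearing one hydrogen, and the methylene end C9. C6 is also bonded to N2, which carries the formal positive charge. A triple bond joins N2 to C8, and C8 bears a methyl group.

As drawn, from left to right, this step is a 1,5-electrocyclisation of a C-vinyl nitrile ylide.

Which bonds change between the labelled atoms? C8-C9 forms, joining the methylene end to the methyl-bearing carbon. C1-C9 drops to a single bond, and C6-C1 rises to a double bond.

What is new in the product? The product `CC[C:6]1=[CH:1][CH2:9][C:8](C)=[N:2]1` is a neutral five-membered ring holding N2, in which C8 now bears C9 and a double bond to N2.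

The two barriers are taken from the reactant at its lowest located minimum; one level serves throughout, B3LYP-D3(BJ)/def2-SVP in the gas phase, for geometries and harmonic frequencies too; in this class one molecule passes through the saddle point.

The zero-point energy is the vibrational energy left at absolute zero; the saddle point's share less the starting point's is added to the electronic barrier.

This step has an electronic barrier of 13.2 kcal/mol; with zero-point energy it stands at 12.7 kcal/mol: a correction of -0.5 kcal/mol.

Counted over 73 of the class's steps, the correction has a median of -0.5 kcal/mol; the middle four fifths reach from -0.6 kcal/mol to -0.3 kcal/mol; the step told here lies inside that range.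

Taking 0.5 kcal/mol off the electronic barrier of each of these steps gave the one with zero-point energy to within 0.2 kcal/mol in at least four cases in five: the margin to keep.

For this step the median correction gives 12.7 kcal/mol, the computed barrier 12.7 kcal/mol: a gap of 0.0 kcal/mol, inside the margin.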